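Put yourself where the forecaster stood. It had the two structures, the bonds that change, the level, the medium and the question, and it saw no number of the calculation at all. So what can you read off the drawing? Here is the reaction as drawn: `CC(C)/[CH:2]=[S+:3]/[O-:7].c1coc([CH:1]=[CH2:8])c1>>CC(C)[C@@H:2]1[S:3][O:7][CH2:8][C@H:1]1c1ccco1`. As drawn, from left to right, this step is a 1,3-dipolar cycloaddition of a sulfine (a thiocarbonyl oxide) to an alkene. Partner A is `CC(C)/[CH:2]=[S+:3]/[O-:7]`, which bears C2, S3 and O7, and partner B is `[CH2:8]=[CH:1]c1ccco1`, which bears C1 and C8.

Look at partner A. C2 carries the isopropyl group and is double-bonded to S3, and S3 carries O7; the drawing puts a formal positive charge on S3 and a formal negative charge on O7. Now partner B. C1 carries the furan ring, and C8 is the methylene end of the vinyl group. Two bonds form, C2-C1 and O7-C8, so a ring of five atoms closes: C2, S3, O7, C8 and C1. In the drawing, C2-S3 drops to a single bond and C1-C8 drops to a single bond.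

What would you make of this with no computer at hand? The forecaster reasoned that a sulfine was a dipole of no special reactivity, and that the alkene was unactivated apart from its conjugation. It guessed its barrier from those two points. The forecaster reasoned that two strong sigma bonds would replace two weaker pi bonds. It concluded that the step should be exothermic and that the transition state should be early. And the lengths? The forecaster reasoned that the strongest frontier interaction would pair C2 with C1, and that the furan ring should stabilise C1. It expected C2-C1 to be the shorter of the two contacts at the transition state. It expected O7-C8 to be considerably longer because the oxygen would be a hard, weakly overlapping terminus and because C8 would still have to accept it.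

Now open the calculation. What does the path look like? The path runs in one stage. Go to the saddle point and start with the carbon-carbon contact. The optimised structure has C2-C1 at 2.32 Å at the transition state. The forecast of 2.15 Å for C2-C1 came out 0.17 Å too short. Turn to the contact between oxygen and carbon, and you find O7-C8 at 2.00 Å. The forecast of 2.50 Å for O7-C8 came out 0.50 Å too long. For scale, the finished ring has C2-C1 at 1.56 Å at the product end of the path and O7-C8 at 1.41 Å.

Lengths tell you where the atoms sit, so what do the bonds themselves look like? By bond order is meant the Wiberg bond order in the IAO basis, by charge the IAO charge, at B3LYP-D3(BJ)/def2-SVP. The two forming bonds show a bond order of 0.33 for C2-C1 at the transition state and a bond order of 0.42 for O7-C8. Inside the two partners you meet a bond order of 1.34 for C2-S3, a bond order of 1.44 for C1-C8 and a bond order of 1.10 for S3-O7. How far have the forming bonds come? C2-C1 has covered 34% of the way to its product bond order, and O7-C8 has covered 43% of the way to its product bond order. On average the two forming bonds stand at 38% of their change in bond order, and the blind forecast that the transition state would be early holds: this is an early transition state.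

What about the orbitals of the two partners? Partner B offers the HOMO of partner B at -5.8 eV at B3LYP-D3(BJ)/def2-SVP, and partner A offers the LUMO of partner A at -1.9 eV at B3LYP-D3(BJ)/def2-SVP. The gap from the HOMO of partner B to the LUMO of partner A at B3LYP-D3(BJ)/def2-SVP, 3.9 eV, is smaller than the gap from the HOMO of partner A to the LUMO of partner B at B3LYP-D3(BJ)/def2-SVP, 5.7 eV. Which way has charge gone? Partner B has given up 0.04 e of charge at the transition state, and partner A has taken up 0.04 e of charge at the transition state.

Now for the energies, where barriers are counted from the separated molecules; unless something else is named they are given in electronic energy, in the gas phase, at ωB97M-V/def2-TZVP//B3LYP-D3(BJ)/def2-SVP. What does it cost to bend the partners? Partner A needs 14.4 kcal/mol of electronic energy to distort partner A into its transition-state shape at B3LYP-D3(BJ)/def2-SVP in the gas phase. Partner B needs 8.9 kcal/mol of electronic energy to distort partner B into its transition-state shape at B3LYP-D3(BJ)/def2-SVP in the gas phase. Against these stands an electronic interaction energy of -13.6 kcal/mol between the two distorted partners at the transition state at B3LYP-D3(BJ)/def2-SVP in the gas phase. For the step as a whole you have a reaction energy in electronic energy between the separate, relaxed molecules of the two sides at ωB97M-V/def2-TZVP//B3LYP-D3(BJ)/def2-SVP in the gas phase that comes to -33.0 kcal/mol. And how high is the climb? The calculation gives a barrier in electronic energy above the separated molecules at B3LYP-D3(BJ)/def2-SVP in the gas phase that comes to 9.8 kcal/mol. The second value is a barrier in electronic energy above the separated molecules at ωB97M-V/def2-TZVP//B3LYP-D3(BJ)/def2-SVP in the gas phase that comes to 21.2 kcal/mol. The blind forecast of 15.0 kcal/mol for the barrier in electronic energy above the separated molecules at ωB97M-V/def2-TZVP//B3LYP-D3(BJ)/def2-SVP in the gas phase came out 6.2 kcal/mol too low. The path computed for this step runs through the exo saddle point, though the endo one is lower in energy.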